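Student: How high does the barrier come out when `CC1CC1N` hands two hydrogens to `N=C=O`, and what does the saddle point look like?

Tutor: Let me begin with somebody who saw only the drawings. The forecaster thought at once of a double hydrogen transfer tied to the opening of the three-membered ring. The forecaster reasoned that three bonds breaking in one event should be costly. It reasoned that the hydrogen on the ring carbon would be a poor hydride-like donor, since such bonds to hydrogen were thought to be strong. The forecaster argued that the linear partner would have to bend. The forecaster also argued that the cyclic array would have to bridge the two donor atoms while the ring bond on the other side cleaves. The barrier was therefore expected to be high. On the proton, the forecaster pictured the hydride-like transfer and the ring cleavage as the hard part, and it thought that the move from the amine nitrogen to the other nitrogen would then cost almost nothing. The proton was therefore expected to sit largely on its own nitrogen at the saddle point, with that bond only a little stretched, and the contact to the receiving nitrogen should be short. The forecaster judged the carbon-to-carbon hydrogen transfer and the heavy-atom changes to be about midstage with the proton less advanced, so the overall position was expected to be central.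

Now read the drawings yourself: `C[CH:1]1[CH2:11][CH:9]1[NH2:5].O=[C:10]=[NH:7]>>[H]/[N:5]=[CH:9]/[C:1](C)=[CH2:11].O=[CH:10][NH2:7]`. C1-H1 breaks and C10-H1 forms. N5-H5 breaks and N7-H5 forms. C9-C11 breaks, which opens the ring. In the products C1-C11 rises to a double bond, C9-N5 rises to a double bond, and N7-C10 drops to a single bond. At the saddle point the reacting atoms form a ring of eight atoms.

The RGD1 data set gives the saddle point and the energies: electronic energies at B3LYP-D3/TZVP in the gas phase, each side as the set optimised it, each molecule on its own. Ours, on the set's geometries, are the bond orders (Wiberg, IAO basis) and the IAO charges, at B3LYP-D3(BJ)/def2-SVP. The set assigned the saddle point to this reaction with a trained classifier, and it reports no path followed from it at a DFT level.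

Take the proton's old bond as the opening question about geometry. The optimised saddle point has N5-H5 at 1.05 Å at the transition state, and the forecast of 1.08 Å for N5-H5 is 0.03 Å longer than the calculated value and counts as a hit. The receiving side comes next, where the structure shows N7-H5 at 1.78 Å. Here the forecast of 1.60 Å for N7-H5 is 0.18 Å shorter than the calculated value. For the other hydrogen the computed distances are C1-H1 at 1.31 Å and C10-H1 at 1.38 Å, and the ring bond stands with C9-C11 at 2.17 Å.

The bond orders say how much of each change is present in this one picture. On the ring bond: C9-C11 has made 66% of its change in bond order. For H1, C1-H1 has made 47% of its change in bond order, and C10-H1 has made 44% of its change in bond order. For H5, N5-H5 has made 20% of its change in bond order, and N7-H5 has made 16% of its change in bond order. Over all five, on average the several forming and breaking bonds stand at 39% of their change in bond order. As to where that places the saddle point, the blind forecast that the transition state would be central does not hold: the transition state is early.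

The energies remain. Between the two sides the calculation finds a -7.9 kcal/mol reaction energy. The way back has a reverse barrier above the separate products that comes to 59.6 kcal/mol. Your question about the forward direction is answered by a barrier above the separate reactants that comes to 51.7 kcal/mol. The blind forecast of 62.0 kcal/mol for the barrier lies 10.3 kcal/mol over the calculated value.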